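We begin with the bonds on the board. `[Rh+2:6]<-1<-2<-3<-4(<-[n:4]5c(nc(C(=O)N[C@@H](C)C6CCCCC6)c(O)c5O)-c5nccc([cH:5]5)C)(<-[cH]5[cH]1[cH]4[cH-]2[cH]53)[O:3]C(C(C)(C)C)=[O:2]>>[Rh+2:6]<-1<-2<-3<-4<-5([c:5]6c(-c7nc(c(O)c(O)[n:4]57)C(=O)N[C@H](C5CCCCC5)C)nccc6C)(<-[O:3]=C(C(C)(C)C)[OH:2])<-[cH-]5[cH]4[cH]3[cH]2[cH]15` As drawn, Rh6-C5 and H5-O2 form, and C5-H5 breaks. The change drawn is a metalation of an aromatic carbon by rhodium, with the proton passed to a bound carboxylate. At the start Rh6 bears cyclopentadienyl and pivalate, and N4 of the pyrimidine ring sits on the metal as well. We find C5 on the pyridine ring attached to that pyrimidine, between the carbon carrying the pyrimidine and the carbon carrying a methyl group. At the start C5 is within reach of Rh6, a contact that is not drawn. Both geometries and energies were produced by a neural network potential, OrbMol v2. The start is the form with one carboxylate arm free, and the cost of getting there from the chelate is left out.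

A forecast came first, made with the drawing, the kind of step and a note on the starting form in hand, and no number. The forecaster judged that much of the cost of bringing C5 to the metal was already paid in the starting minimum, with the free oxygen O2 well placed to reach H5. It reasoned that the cationic metal and the electron-poor pyridine ring made H5 acidic and that pivalate was a strong internal base, which argued for an easy step. Against this it weighed the methyl group beside C5 and the hydroxyl beside N4, which crowded the metal as the metallacycle flattened, and it settled on a moderate barrier. It pictured a concerted transfer at the saddle, with the metal-carbon bond almost formed and the hydrogen still nearer carbon than O2. For the energy change it set the new metal-aryl and oxygen-hydrogen bonds against the lost anionic oxygen donor and the strain, and it called the step roughly thermoneutral, a touch uphill.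

We turn to the computed path. At the outset Rh6-C5 is 2.50 Å, at the top 2.20 Å, at the finish 2.04 Å. The guess of 2.20 Å for Rh6-C5 in the transition structure met the computed value. C5-H5 is 1.08 Å at the outset and 1.27 Å at the top. The guess of 1.33 Å for C5-H5 at the transition state proved 0.06 Å too long. H5-O2 is 1.40 Å at the top and 0.98 Å at the finish. At the top the angle C5-H5-O2 comes to 166°. For the ligands that stay on the metal, at the outset Rh6-N4 is 2.11 Å, at the top 2.10 Å, at the finish 2.09 Å, and Rh6-O3 is 2.02 Å at the outset, 2.06 Å at the top and 2.13 Å at the finish. We check the ring that forms: at the top the angle N4-Rh6-C5 is 77°, at the finish 79°. The angle O3-Rh6-C5 measures 100° at the top.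

Now we take up the energies. OrbMol v2 aims to copy ωB97M-V/def2-TZVPD, and a small network trained at this level on similar steps corrected its electronic energies. The complex is a cation with one charge, taken without a counterion. The measure is gas-phase electronic energy, from the starting minimum. We read off a climb of 7.1 kcal/mol to the saddle point. One initial conformer lies behind the barrier. For the barrier the forecast stood at 11.0 kcal/mol, 3.9 kcal/mol too high. The end lies 11.7 kcal/mol below the start. For the end minus the start the forecast stood at 1.0 kcal/mol, 12.7 kcal/mol too high. Zero-point energy is left out of the electronic energies, and a hydrogen moves in this step.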